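`O[CH2:3][CH3:6].CC=[C:2]=[NH:9]`

The bonds that change lie in a ring of six atoms: C2, H3, C3, C6, H6 and N9. Four of these atoms are heavy atoms and two are hydrogens, and each hydrogen stands between one atom of the alcohol and one atom of its partner. The alcohol is `CCO`, written with labels as `O[CH2:3][CH3:6]`. Its carbon C3 bears the hydroxyl group and H3, and the neighbouring methyl carbon C6 bears H6. The partner is `CC=C=N`, with labels `CC=[C:2]=[NH:9]`. Here C2 is the middle atom of a cumulated chain, doubly bonded to carbon on one side and to the nitrogen N9 on the other.

The whole change is `O[CH2:3][CH3:6].CC=[C:2]=[NH:9]>>O[CH:3]=[CH2:6].C/C=[CH:2]\[NH2:9]`. The drawn structures show what has to happen. C3-H3 breaks and C6-H6 breaks, so the alcohol gives up two hydrogens from adjacent carbons. C2-H3 forms and N9-H6 forms, so both hydrogens end on the partner, one at carbon and one at nitrogen. C3-C6 rises to a double bond, which leaves `C=CO`. C2-N9 drops to a single bond, which leaves `C/C=C\N`.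

Three questions are open. Where on the path does the transition state lie? How far has each of the two hydrogens moved there? How high is the barrier?

Two conventions come in here: bond orders are Wiberg bond orders in the IAO basis, and unless something else is named, an energy here is an electronic energy at B3LYP-D3(BJ)/def2-SVP in the gas phase, and a barrier is counted from the complex of the two partners.

The path is followed from the reactant end, and the thing to look at is the place of each hydrogen between its old and its new heavy atom. In the calculation, at 2% of the stretch of the path in which the bonds change the electronic energy at B3LYP-D3(BJ)/def2-SVP in the gas phase is 22.1 kcal/mol above the complex of the two partners, with C2-H3 at 1.85 Å (bond order 0.06), N9-H6 at 1.91 Å (0.05), C3-H3 at 1.12 Å (0.88), C6-H6 at 1.10 Å (0.91).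

The next thing to look for is the top of the profile. Computed along the same stretch, the transition state lies at 49% of the stretch of the path in which the bonds change, and judged by how far the bond changes have come, the transition state is central. The four bonds to hydrogen can be compared at this place. For the hydrogen H3, C3-H3 and C2-H3 are about equally far along at the transition state. For the two new bonds, at the transition state, N9-H6 is less advanced than C2-H3. For the two bonds of the alcohol, at the transition state, C6-H6 is less advanced than C3-H3. As to intermediates, the path has a single stage.

Beyond the top, the same four distances are read again, now with attention to the new partners of H3 and H6. On the product side, at 76% of the stretch of the path in which the bonds change the electronic energy at B3LYP-D3(BJ)/def2-SVP in the gas phase is 22.4 kcal/mol above the complex of the two partners, with C2-H3 at 1.09 Å (bond order 0.85), N9-H6 at 1.04 Å (0.81), C3-H3 at 1.72 Å (0.08), C6-H6 at 1.75 Å (0.11).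

There remains the height of the top itself. The optimised saddle point corresponds to a barrier in electronic energy above the complex of the two partners at B3LYP-D3(BJ)/def2-SVP in the gas phase that comes to 45.5 kcal/mol. A single-point energy on the same geometries yields a barrier in electronic energy above the complex of the two partners at ωB97M-V/def2-TZVP//B3LYP-D3(BJ)/def2-SVP in the gas phase that comes to 54.0 kcal/mol.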